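The alkene `CC(C)OC(=O)[CH:5]=[CH2:1]` carries an isopropyl ester group on C5, joined through its carbonyl carbon, and C5 also bears one hydrogen. C1, the other alkene carbon, is a methylene end with two hydrogens and no further group. The partner `C[C:2](=[O:7])[O:6][OH:8]` is peracetic acid: C2 bears a methyl group, is double-bonded to O7 and singly bonded to O6, and O6 is linked to O8, which carries the hydrogen H8. The step as drawn is `CC(C)OC(=O)[CH:5]=[CH2:1].C[C:2](=[O:7])[O:6][OH:8]>>CC(C)OC(=O)[C@@H:5]1[CH2:1][O:8]1.C[C:2]([OH:7])=[O:6]`. The step drawn here, read from left to right, is an epoxidation of an alkene by a peracid (the Prilezhaev reaction). O8 is the oxygen atom that passes from the peracid to the alkene. The bond O8-O6 breaks and O8-H8 breaks, so O8 parts from both of its partners in the peracid. On the alkene side, C1-O8 and C5-O8 are new bonds, and C1-C5 drops to a single bond. H8 stays within the peracid fragment: H8-O7 forms, a new bond to the oxygen that was drawn as the carbonyl oxygen. C2-O7 drops to a single bond and O6-C2 rises to a double bond, so the carbonyl group of the acid now lies on O6. The methyl group on C2 and the ester group on C5 have no bond on the list of changes. The product `CC(C)OC(=O)[C@@H:5]1[CH2:1][O:8]1` holds a new three-membered ring of C1, C5 and O8, in which C1 is a ring methylene and C5 bears the ester group and its hydrogen as a stereocentre, drawn in one configuration. The second product, `CC(=O)O`, is acetic acid. Geometries from B3LYP-D3(BJ)/def2-SVP; on them electronic energies in the gas phase, barriers from the separated molecules. At B3LYP/def2-SVP this step's barrier is 19.3 kcal/mol, at B3LYP-D3(BJ)/def2-SVP 16.0 kcal/mol: a move by -3.3 kcal/mol. For that change the class's median is -4.3 kcal/mol over 149 steps computed alike; eight of ten lie between -5.4 kcal/mol and -3.5 kcal/mol; this step lies over the upper end of that span. For a next step of this class computed alike: add the class's median to the barrier at B3LYP/def2-SVP and allow for 1.1 kcal/mol: so near the sum came to the barrier at B3LYP-D3(BJ)/def2-SVP in eight of ten or more of these steps. This step's own sum, 15.0 kcal/mol, misses its barrier at B3LYP-D3(BJ)/def2-SVP by 1.0 kcal/mol: within the allowance.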